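Where is the migrating chlorine at the moment boron bonds to the alkyne?

The step as drawn: `Clc1ccc([C:3]#[CH:1])cc1.C[B:9](Cl)[Cl:6]>>C[B:9](Cl)/[CH:1]=[C:3](/c1ccc(Cl)cc1)[Cl:6]`. The step drawn here, read from left to right, is a haloboration of an alkyne, boron and the halogen adding to one side over four centres. Partner A is `[CH:1]#[C:3]c1ccc(Cl)cc1`, which bears C1 and C3, and partner B is `C[B:9](Cl)[Cl:6]`, which bears Cl6 and B9.

Read the structures. C1 is the terminal alkyne carbon and keeps its hydrogen. C3 is the inner alkyne carbon and carries the chlorophenyl ring. B9 carries a methyl group and two chlorines, and Cl6 is one of them. Two bonds form, C1-B9 and C3-Cl6. B9-Cl6 breaks, and C1-C3 drops to a double bond. Open points: do the two new bonds build at one pace, what is happening to the bond that breaks, and which partner gives electrons?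

Start with the geometry. The optimised saddle point has C1-B9 at 1.64 Å and C3-Cl6 at 2.43 Å and B9-Cl6 at 2.03 Å at the transition state. For scale, the new bonds finish with C1-B9 at 1.55 Å at the product end of the path and C3-Cl6 at 1.76 Å. The breaking bond starts with B9-Cl6 at 1.76 Å at the reactant end of the path.

Now for how far each bond has come. Bond orders are Wiberg bond orders in the IAO basis and charges are IAO charges, at B3LYP-D3(BJ)/def2-SVP. C1-B9 stands at 73% of its change in bond order at the transition state, while C3-Cl6 stands at 27% of its change in bond order. B9-Cl6 stands at 42% of its change in bond order. At the transition state, C1-B9 is further along than C3-Cl6, and at the transition state, B9-Cl6 is further along than C3-Cl6. On average the three forming and breaking bonds stand at 47% of their change in bond order at the transition state, and the saddle point is central.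

Which way does the charge run? Partner A has given up 0.36 e of charge at the transition state, and partner B has taken up 0.36 e of charge at the transition state. On the alkyne, the atom to watch is the inner carbon: the path opens with C3 with a charge of -0.02 e at the reactant end of the path and reaches C3 with a charge of 0.17 e at the transition state.

How high is the pass, then? Unless something else is named, barriers are counted from the complex of the two partners and given in electronic energy, in the gas phase, at ωB97M-V/def2-TZVP//B3LYP-D3(BJ)/def2-SVP. The climb comes out as an 18.0 kcal/mol barrier at ωB97M-V/def2-TZVP//B3LYP-D3(BJ)/def2-SVP in the gas phase, in electronic energy, above the complex of the two partners.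

What does it cost to bend each partner into shape? The electronic distortion energy of partner A at B3LYP-D3(BJ)/def2-SVP in the gas phase, 21.2 kcal/mol, is smaller than that of partner B, 33.6 kcal/mol.

And where does it all end? The step closes with a reaction energy of -11.4 kcal/mol at ωB97M-V/def2-TZVP//B3LYP-D3(BJ)/def2-SVP in the gas phase, in electronic energy, between the minima at the two ends of the path.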